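Start with what is drawn. The reactant `Clc1ccc([C:2]([S:4][CH2:9][CH:7]=[CH2:8])=[CH2:5])cc1` has a sulfur atom, S4, with two carbon neighbours. One is C2, which carries the chlorophenyl ring and is doubly bonded to the terminal methylene C5. The other is the methylene C9 of an allyl group, which runs on through C7 to the terminal methylene C8. The chlorine sits at the opposite end of the ring from C2.

What has to happen to reach `Clc1ccc([C:2](=[S:4])[CH2:5][CH2:8][CH:7]=[CH2:9])cc1`? C5-C8 forms and S4-C9 breaks. In the drawn structures C2-S4 rises to a double bond and C5-C2 drops to a single bond. On the allyl side C9-C7 rises to a double bond and C7-C8 drops to a single bond. The reacting atoms form a ring of six atoms at the transition state, and its shape is a boat.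

What would one expect from the structures alone? The forecaster reasoned that the carbon-sulfur bond is long and weak, so that S4-C9 would stretch before C5-C8 had come along. The forecaster pictured a single passage over one saddle point, and it expected no intermediate on the way. The transition state was expected to lie centrally on the coordinate. For the height, the forecaster argued that a boat should cost more than the usual chair, while the aryl group on C2 should give back some stabilisation through delocalisation.

Two conventions come in ahead of the numbers. For all that follows, the level is B3LYP-D3(BJ)/def2-SVP in the gas phase and the energies are given in electronic energy, unless something else is named; a barrier is counted from the minimum at the reactant end of the path. For the bonds, by bond order is meant the Wiberg bond order in the IAO basis.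

Where do the atoms stand on the way up? The things to look at are the gap from C5 to C8 and the link from S4 to C9: at 26% of the stretch of the path in which the bonds change the electronic energy at B3LYP-D3(BJ)/def2-SVP in the gas phase is 16.4 kcal/mol above the minimum at the reactant end of the path, with C5-C8 at 2.54 Å (bond order 0.11), S4-C9 at 2.16 Å (0.73).

Where is the top of the path? In the calculation the transition state comes at 51% of the stretch of the path in which the bonds change. On its position, the blind forecast that the transition state would be central holds: judged by how far the bond changes have come, the transition state is central.

How high is that top? At the saddle point the path has a barrier in electronic energy above the minimum at the reactant end of the path at B3LYP-D3(BJ)/def2-SVP in the gas phase that comes to 22.3 kcal/mol. On the same geometries the second level gives a barrier in electronic energy above the minimum at the reactant end of the path at ωB97M-V/def2-TZVP//B3LYP-D3(BJ)/def2-SVP in the gas phase that comes to 30.2 kcal/mol. The blind forecast of 28.0 kcal/mol for the barrier in electronic energy above the minimum at the reactant end of the path at B3LYP-D3(BJ)/def2-SVP in the gas phase came out 5.7 kcal/mol too high.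

Which of the two sigma bonds goes through its change at which place? For the breaking bond, S4-C9 is half changed at 47% of the stretch of the path in which the bonds change. For the forming bond, C5-C8 is half changed at 58% of that stretch. As to the sequence, the blind forecast that S4-C9 would change before C5-C8 along the path has the numbers leaning in its favour: they put S4-C9 ahead, though not by enough on every measure for a firm call.

Is there any pause between the changes? The forecast that the path would run in one stage holds: along the path the bonds change in one stage.

What is left to look at is the product end, where the same two atom pairs are read again: at 98% of the stretch of the path in which the bonds change the electronic energy at B3LYP-D3(BJ)/def2-SVP in the gas phase is 4.5 kcal/mol above the minimum at the reactant end of the path, with C5-C8 at 1.61 Å (bond order 0.92), S4-C9 at 2.80 Å (0.05).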